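Which groups sit on the reacting atoms of `[CH:9]#[N+:1][NH-:4].C[C:6](C=O)=[CH2:2]>>C[C@:6]1(C=O)[CH:9]=[N:1][NH:4][CH2:2]1`? On the left, C6 carries a methyl group and an aldehyde group, and C2, its partner in the double bond, is a methylene end. C9 bears one hydrogen, and N4 bears one hydrogen and a formal negative charge. N1, between them, has the formal positive charge.

As drawn, from left to right, this step is a 1,3-dipolar cycloaddition of a nitrile imine to an alkene.

What is each molecule? The left side holds a chain of three atoms, C9, N1 and N4, and an alkene with an aldehyde group on it. The right side holds one molecule with a five-membered ring of three carbons and two nitrogens, and it has no formal charges.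

Which bonds differ between the two sides? C9-C6 and N4-C2 are new on the product side, and no bond breaks. C6-C2 drops to a single bond, and C9-N1, triple on the left, is a double bond on the right. In the product, C6 is bonded to four carbons.

The geometries come from B3LYP-D3(BJ)/def2-SVP and stay the same at both levels; reaction energies are differences between the separate, relaxed molecules of the two sides; all energies are electronic energies in the gas phase.

This step's reaction energy is -50.8 kcal/mol at B3LYP/def2-SVP and -56.6 kcal/mol at B3LYP-D3(BJ)/def2-SVP: a shift of -5.8 kcal/mol.

Within the class, over 323 counted steps, the shift has its median at -7.1 kcal/mol; -9.2 kcal/mol to -5.6 kcal/mol holds eight of ten; this step is among those counted and lies inside that span.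

On a further step of the class, take 7.1 kcal/mol off its reaction energy at B3LYP/def2-SVP to estimate the one at B3LYP-D3(BJ)/def2-SVP, allowing 2.1 kcal/mol (how far the span above reaches from its median); it is the shift's spread that the margin measures: how near either level comes to the true value is another matter.

For this step the rule yields -50.8 kcal/mol less 7.1 kcal/mol, that is -57.9 kcal/mol; the calculation at B3LYP-D3(BJ)/def2-SVP has -56.6 kcal/mol, 1.3 kcal/mol away, inside the margin.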